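`C[C:8](C)=[N+:7]([C:2]#N)[CH2-:1]`

C1-C2 has to be made and N7-C2 has to be broken in `C[C:8](C)=[N+:7]([C:2]#N)[CH2-:1]>>C[C:8](C)=[N:7][CH2:1][C:2]#N`. A carbon-carbon bond forms and a carbon-nitrogen bond breaks: this step and the other members of its class, steps that start from one molecule, taken from a public data set and computed anew, share this pattern of bonds. For the class it counts which bonds change and which of them share an atom, nothing else in the molecule; no member has more than 10 non-hydrogen atoms.

The reactant is an open-chain molecule of seven non-hydrogen atoms, neutral overall and drawn with two formal charges: plus on N7, minus on C1. N7 carries three neighbours, C1, C2 and C8. C1 is a methylene carbon with two hydrogens, and N7 is its one heavy neighbour. C2 is the carbon of a cyano group, held to N7 by a single bond and to its terminal nitrogen by a triple bond. C8 is joined to N7 by a double bond and bears two methyl groups. The two carbons that must join, C1 and C2, are separated in the drawing by N7 alone. The cyano group is therefore carried from N7 to C1 in the same step, with its carbon C2 as the atom that changes partner. What is new in the product is the C1-C2 bond: C1 is now a methylene carbon between N7 and the cyano group, N7 has two neighbours, C1 and C8, and both N7 and C1 are formally neutral.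

The geometries come from B3LYP-D3(BJ)/def2-SVP; the barriers, electronic energies in the gas phase, count from the minimum at the reactant end of the path. +0.6 kcal/mol: by so much this step's barrier moves from B3LYP/def2-SVP, 24.0 kcal/mol, to B3LYP-D3(BJ)/def2-SVP, 24.6 kcal/mol. Its class, 155 steps computed alike, has a median of +0.3 kcal/mol for that change, with eight of ten from -0.3 kcal/mol to +0.8 kcal/mol: this step lies inside that span. The class's median move is small, +0.3 kcal/mol, so it is the allowance that counts; for a next step computed alike expect the barrier at B3LYP-D3(BJ)/def2-SVP within 0.6 kcal/mol of its barrier at B3LYP/def2-SVP plus the class's median: in the class itself that held for eight of ten or more of the steps. Taken as it is, this step's barrier at B3LYP/def2-SVP misses the one at B3LYP-D3(BJ)/def2-SVP by 0.6 kcal/mol; with the median added the sum reads 24.3 kcal/mol and misses by 0.3 kcal/mol: within the allowance. This step is one of the 155 steps counted.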